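`O=[C:4]([N:2]=[N+:8]=[N-:5])[CH:3]1CC1>>[N:5]#[N:8].O=[C:4]=[N:2][CH:3]1CC1`

`O=[C:4]([N:2]=[N+:8]=[N-:5])[CH:3]1CCC1>>[N:5]#[N:8].O=[C:4]=[N:2][CH:3]1CCC1`

The pair shown is made of two reactions of a single class: from left to right as drawn, a Curtius rearrangement each time.

The cyclopropyl member and the cyclobutyl member share one reacting core. On the left-hand side of each stands a single acyl azide, in which the carbonyl carbon C4 bears the chain N2, N8, N5 and the ring atom C3. On the right-hand side of each stand two molecules: dinitrogen, made of N5 and N8, and an isocyanate, in which N2 joins C4 and C3. The right-hand side has a bond C3-N2 that the left-hand side has not; C3-C4 and N2-N8 are gone. C4-N2 rises to a double bond, and N8-N5 to a triple bond. The one changed group is the carbon ring: three-membered in the cyclopropyl member, four-membered in the cyclobutyl member. This ring stands on C4 on the left-hand side and on N2 on the right-hand side, and its atom C3 is itself an atom whose bonds change.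

Both reaction energies are defined alike: the difference between the separate, relaxed molecules of the two sides, with the left-hand side subtracted; the same structures, those optimised in the gas phase, are used in both media; which member has the lower, that is the more negative, reaction energy is said only for differences above 1.0 kcal/mol; only the medium changes; the reaction energies stay electronic and at B3LYP-D3(BJ)/def2-SVP. Taken in the gas phase, the reaction energy is -39.7 kcal/mol in the cyclopropyl member's case and -44.9 kcal/mol in the cyclobutyl member's; the cyclobutyl member's reaction energy is the lower of the two, by 5.2 kcal/mol. In a conductor-like polarizable continuum model of acetonitrile the reaction energy of the cyclopropyl member is -39.1 kcal/mol and that of the cyclobutyl member -44.4 kcal/mol: a difference of 5.3 kcal/mol, and the cyclobutyl member lies lower. Subtracting the cyclopropyl member's reaction energy from the cyclobutyl member's gives the energy of a formal exchange: the cyclobutyl member's reaction forwards, the cyclopropyl member's backwards. As the medium changes, the cyclopropyl member's reaction energy shifts by +0.6 kcal/mol, the cyclobutyl member's by +0.5 kcal/mol; that takes the difference from -5.2 kcal/mol to -5.3 kcal/mol: a change of 0.1 kcal/mol. The count for this class covers 297 pairs built from 203 reactions: signs aside, the median is 0.6 kcal/mol for a reaction energy's shift and 0.4 kcal/mol for a difference's change, and 0.9 kcal/mol bounds the change in eight pairs out of ten; 148 pairs can be ranked in the gas phase, and in the conductor-like model of acetonitrile the ranking is unchanged in 124, reversed in none and lost, as too close, in 24; that count includes this pair. For one more pair from the class, the difference in the conductor-like model of acetonitrile can be put equal to the one in the gas phase, a rule that is off by 0.9 kcal/mol or less eight times out of ten; the ranking is kept in 124 of 148 ranked pairs; for a single reaction energy the median shift is 0.6 kcal/mol, above the difference's 0.4 kcal/mol yet under two times that; agreement between the two settings is counted; the accuracy of the continuum model is a separate matter. For this pair the rule is off by 0.1 kcal/mol, a miss within the 0.9 kcal/mol that covers eight pairs in ten; in the gas phase as in the conductor-like model of acetonitrile, the lower reaction energy belongs to the cyclobutyl member.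

How often such an estimate holds was counted on some computed cases of the class; for further cases it may hold less often.

With the geometries unchanged, a better level, ωB97M-V/def2-TZVP, gives gas-phase reaction energies of -48.4 kcal/mol for the cyclopropyl member and -53.8 kcal/mol for the cyclobutyl member.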